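`C/[CH:7]=[CH:8]/[CH2:3][O:6]/[CH:4]=[CH:9]\C#N>>C[C@H:7]([CH:8]=[CH2:3])[C@H:9](C#N)[CH:4]=[O:6]`

As drawn, the reactant is an allyl vinyl ether: a butenyl group with a terminal methyl group is joined through oxygen to a vinyl group that carries a cyano group. The product is an aldehyde with the cyano group on the neighbouring carbon and a terminal vinyl group. One carbon-carbon bond forms, C9-C7, and one carbon-oxygen bond breaks, O6-C3. The reacting atoms form a ring of six atoms at the transition state, in a boat shape.

In the order reactant end of the path, transition state, product end, the bonds that change have these Wiberg orders (IAO basis, at B3LYP-D3(BJ)/def2-SVP): C9-C7 0.00, 0.26, 0.93; O6-C3 0.90, 0.24, 0.00; C4-O6 1.17, 1.56, 1.96; C3-C8 1.03, 1.52, 1.98; C9-C4 1.67, 1.34, 0.95; C8-C7 1.90, 1.44, 1.01.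

O6-C3 is the link between the ether oxygen and the allylic methylene group, and C9-C7 joins the carbon that bears the cyano group to the carbon that bears the methyl group. In the calculation, at the transition state O6-C3, which breaks, has gone through 73% of its change in bond order, the most among the bonds that form or break, and C9-C7, which forms, through 28%, the least.

The synchronicity at the transition state is 0.55: it is counted only over the bonds that form or break (C9-C7 and O6-C3), not over those that only change their order, and 1 would mean that all of them have gone through the same share of their change in bond order.

The IAO charges on the labelled atoms, at B3LYP-D3(BJ)/def2-SVP, in e, again at the reactant end of the path, the transition state and the product end: C9 -0.30, -0.28, -0.18; C4 0.13, 0.20, 0.27; O6 -0.30, -0.43, -0.34; C3 -0.05, -0.12, -0.27; C8 -0.18, -0.16, -0.14; C7 -0.10, -0.02, -0.08.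

O6 is the ether oxygen of the reactant and the carbonyl oxygen of the aldehyde, placed between the methylene carbon and the vinyl carbon. The computed charges show that among the labelled atoms O6 has become more negative by 0.13 e on the way to the transition state, more than any other.

Added up over the changing bonds that end at one atom, the Wiberg orders at the reactant end of the path, at the transition state and at the product end come to: O6 (O6-C3 and C4-O6): 2.07, 1.80, 1.96, lowest at the transition state.

For the passage of the ether through the six-membered boat, the calculation gives a barrier of 34.6 kcal/mol in electronic energy above the reactant at its lowest located minimum at ωB97M-V/def2-TZVP//B3LYP-D3(BJ)/def2-SVP in the gas phase.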